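`O[C:4]1=[CH:5][C:7]2(O)O[CH:9]12`

Notes to self, ring opening of the bicyclic hydroxy enol. At the saddle point the reacting atoms form the carbon ring, and the bond that goes is C7-C9, whose carbons also form a ring of three atoms with the bridging oxygen. Written out with labels, the step is `O[C:4]1=[CH:5][C:7]2(O)O[CH:9]12>>O[c:4]1[cH:5][c:7](O)o[cH:9]1`.

Reading the reactant `O[C:4]1=[CH:5][C:7]2(O)O[CH:9]12` as drawn: C4, C5, C7 and C9 make a four-membered carbon ring. C4 carries a hydroxy group and is double-bonded to C5. C7 carries the other hydroxy group. An oxygen bridges C7 and C9, so these two carbons and the oxygen make a small ring fused onto the carbon ring along the shared bond.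

What has to happen: C7-C9 breaks. That is the only bond lost, and no new bond is made. With the shared bond gone, the two small rings merge into one five-membered ring holding the oxygen and the four carbons, which is the product `Oc1coc(O)c1`. The remaining changes sit in the bonds of the carbon chain, which are drawn delocalised in the product.

The saddle point and the minima on both sides were optimised at B3LYP-D3(BJ)/def2-SVP. Every other level enters as a single point on those structures.

Questions I want answered here. How high is the barrier at the level of the geometries? What does each of the other levels give for it? What comes out for the reaction energy at each? By how much does each level differ from the level of the optimisation?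

Convention before any energy: what follows is electronic energy at B3LYP-D3(BJ)/def2-SVP in the gas phase wherever nothing else is named, with each barrier counted from the minimum at the reactant end of the path.

Barriers, in the order of the level names: the barrier in electronic energy above the minimum at the reactant end of the path in the gas phase, always with the saddle point and the minima on both sides as optimised at B3LYP-D3(BJ)/def2-SVP, comes to 17.1 kcal/mol at B3LYP-D3(BJ)/def2-SVP, 17.2 kcal/mol at B3LYP/def2-SVP and 19.5 kcal/mol at M06-2X/def2-TZVP.

Reaction energies next. The level of the optimisation yields a -64.5 kcal/mol reaction energy in electronic energy between the minima at the two ends of the path at B3LYP-D3(BJ)/def2-SVP in the gas phase. The next set of single points comes out as a -64.0 kcal/mol reaction energy in electronic energy between the minima at the two ends of the path at B3LYP/def2-SVP//B3LYP-D3(BJ)/def2-SVP in the gas phase. The remaining level has a -59.9 kcal/mol reaction energy in electronic energy between the minima at the two ends of the path at M06-2X/def2-TZVP//B3LYP-D3(BJ)/def2-SVP in the gas phase.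

Now the shifts of the barrier, same order. Set against B3LYP-D3(BJ)/def2-SVP, B3LYP/def2-SVP//B3LYP-D3(BJ)/def2-SVP moves the barrier, counted from the minimum at the reactant end of the path, by 0.2 kcal/mol, which counts as about the same, both in electronic energy in the gas phase. Set against B3LYP-D3(BJ)/def2-SVP, M06-2X/def2-TZVP//B3LYP-D3(BJ)/def2-SVP raises the barrier, counted from the minimum at the reactant end of the path, by 2.4 kcal/mol, both in electronic energy in the gas phase.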